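In `CCO[C@H:7]1[CH2:1][C:4](c2ccccc2)=[N:5]1>>CCO/[CH:7]=[N:5]\[C:4](c1ccccc1)=[CH2:1]` the reactant carries an ethoxy group on C7 and a phenyl group on C4, and the methylene carbon C1 stands between these two substituted carbons. The ring has four members, three carbons and one nitrogen, and its one double bond joins a carbon to the nitrogen. That double bond is C4-N5, and N5 is tied by a single bond to C7, which closes the ring. C7 has four different neighbours, namely the ethoxy oxygen, one hydrogen, C1 and N5, and it is drawn as a stereocentre. C4 has three neighbours: C1, N5 and a carbon of the phenyl group. The product `[CH2:1]=[C:4](/[N:5]=[CH:7]\OCC)c1ccccc1` holds the same atoms, so reactant and product are isomers, and no hydrogen changes place. It is an open chain that runs C1, C4, N5, C7. C1 is now a methylene end, doubly bonded to C4, and C4 bears the phenyl group and a single bond to N5. N5 is doubly bonded to C7, which bears the ethoxy group and its hydrogen. The link between C1 and C7 is the one connection that the product lacks, and no new connection appears, so the ring opens to a chain. Each of the three remaining ring bonds stays in place and changes its order. The one double bond of the ring gives way to two double bonds in the chain, C1-C4 on one side of C4-N5 and N5-C7 on the other. C7 has three neighbours in the product and is a stereocentre no longer; the product is drawn with the ethoxy group and C4 on the same side of the double bond at C7. How high is the barrier to this ring opening?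

Each number in a solvent rests on single points at the gas-phase geometries, in electronic energy at B3LYP-D3(BJ)/def2-SVP, and is set against the gas phase; the barrier is counted from the minimum at the reactant end of the path; up to 0.5 kcal/mol counts as about the same. For this ring opening the calculation finds a barrier of 35.4 kcal/mol in the gas phase. Acetonitrile raises the barrier by 0.8 kcal/mol in the conductor-like model and raises it by 1.3 kcal/mol in SMD. Toluene raises the barrier by 0.4 kcal/mol in the conductor-like model and raises it by 0.9 kcal/mol in SMD: the first counts as about the same as in the gas phase. Acetonitrile and toluene leave the barrier about where the other does, 0.4 kcal/mol apart, both in the conductor-like model. Charges are IAO charges. The labelled atoms are the ring atoms of the reactant as drawn, C1, C4, C7 and N5: C1-C7 breaks, C1-C4 and N5-C7 each rise to a double bond, and C4-N5 drops to a single bond. The labelled atoms bear 0.22 e more charge, whatever its sign, at the transition state than at the reactant end of the path. Of every 100 steps computed alike whose labelled atoms bear over 0.10 e more charge, signs aside, at the transition state, acetonitrile in the conductor-like model lowers the barrier in 64, leaves it about the same in 21 and raises it in 15: this step is one of the 15 with the higher barrier; in SMD acetonitrile raises this step's barrier.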